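Let us begin with what the two paths share, and put it on the board. We start from one pair of molecules, `C[C:9](C)=[N+:1]=[N-:3]` and `[CH:6]#[C:5]C(F)F`. In the molecule with the two methyl groups, those groups sit on C9, C9 is joined to N1, and N1 is joined to the terminal nitrogen N3. In its partner, a triple bond joins C5, which carries the difluoromethyl group, to C6, which carries a hydrogen. Whichever way the two molecules meet, C9 and N3 are the atoms that reach for C5 and C6, two new bonds form, and a ring of five atoms closes. On both paths C9-N1 drops to a single bond, and C5-C6 drops to a double bond.

The fork lies in the pairing. One way is the substituted carbon at nitrogen path, `C[C:9](C)=[N+:1]=[N-:3].FC(F)[C:5]#[CH:6]>>C[C:9]1(C)[N:1]=[N:3][C:5](C(F)F)=[CH:6]1`. Here C9-C6 forms and N3-C5 forms in the same step, and the carbon with the difluoromethyl group ends up bonded to N3. The other way is the substituted carbon at carbon path, `C[C:9](C)=[N+:1]=[N-:3].FC(F)[C:5]#[CH:6]>>C[C:9]1(C)[N:1]=[N:3][CH:6]=[C:5]1C(F)F`. Here C9-C5 forms and N3-C6 forms, and that same carbon ends up bonded to C9.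

Several questions are now open. How far have the new bonds come at each transition state? How high is each barrier? And what, if anything, tells the two transition states apart?

We need a yardstick for the bonds. By bond order is meant the Wiberg bond order in the IAO basis, at B3LYP-D3(BJ)/def2-SVP. We walk along the substituted carbon at nitrogen path and stop at its saddle point. In the calculation, C9-C6 has made 28% of its change in bond order at the transition state of the substituted carbon at nitrogen path, and N3-C5 has made 19% of its change in bond order. Now we turn to the substituted carbon at carbon path, with its own pair of bonds. On this path, C9-C5 has made 26% of its change in bond order at the transition state of the substituted carbon at carbon path, and N3-C6 has made 22% of its change in bond order. At the transition state of the substituted carbon at carbon path, C9-C5 and N3-C6 are about equally far along.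

Now for the heights of these two saddle points, and we fix our convention for the energies here: unless something else is named, barriers are counted from the separated molecules and given in electronic energy, in the gas phase, at ωB97M-V/def2-TZVP//B3LYP-D3(BJ)/def2-SVP. Setting the two paths side by side, the calculation finds that the barrier in electronic energy above the separated molecules at ωB97M-V/def2-TZVP//B3LYP-D3(BJ)/def2-SVP in the gas phase on the substituted carbon at carbon path, 7.6 kcal/mol, and that on the substituted carbon at nitrogen path, 8.0 kcal/mol, are about the same. Written as a gap, the barrier in electronic energy above the separated molecules at ωB97M-V/def2-TZVP//B3LYP-D3(BJ)/def2-SVP in the gas phase of the substituted carbon at nitrogen path and that of the substituted carbon at carbon path lie 0.4 kcal/mol apart, which counts as about the same. On the fork itself, the substituted carbon at carbon path and the substituted carbon at nitrogen path lie too close to name a winner.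

Let us take the two transition states one question at a time. Where do they stand along the reaction coordinate? The transition state is early in both paths. How much of the bond change has been made at each? The mean share of their change in bond order that the two forming bonds have made at the transition state of the substituted carbon at carbon path, 24%, and that at the transition state of the substituted carbon at nitrogen path, 23%, are about the same. And how evenly do the two forming bonds share that change? The synchronicity at the transition state of the substituted carbon at carbon path, 0.93, is larger than that at the transition state of the substituted carbon at nitrogen path, 0.80.

We look next at the two products on the board. The difluoromethyl group stands on the ring carbon bonded to N3 in one ring, and on the ring carbon bonded to C9 in the other. What do the two rings show in energy? The reaction energy in electronic energy between the separate, relaxed molecules of the two sides at ωB97M-V/def2-TZVP//B3LYP-D3(BJ)/def2-SVP in the gas phase on the substituted carbon at carbon path, -64.0 kcal/mol, and that on the substituted carbon at nitrogen path, -63.8 kcal/mol, are about the same.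

One question remains for us: how do the two barriers look at the level used for the geometries? The barrier in electronic energy above the separated molecules at B3LYP-D3(BJ)/def2-SVP in the gas phase on the substituted carbon at carbon path, 3.1 kcal/mol, is lower than that on the substituted carbon at nitrogen path, 5.4 kcal/mol.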